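Take this step and read it with me: `CC(=O)N(C)[C:6](=[CH2:9])[CH-:5][N+:7]#[C:8]C>>CC(=O)N(C)[C:6]1=[CH:5][N:7]=[C:8](C)[CH2:9]1`. What sits on the atoms that react? Start at C6. It carries no hydrogen, and it bears an amide nitrogen, which in turn holds a methyl group and an acetyl group. C6 is also doubly bonded to C9, a methylene end with two hydrogens and no substituent. Next to C6 stands C5, with one hydrogen and the formal negative charge. C5 is joined to N7, which holds the formal positive charge and is triply bonded to C8. And C8? It bears a methyl group, and that is its one substituent. Read along the chain and you have five atoms: C9, C6, C5, N7, C8. The amide group hangs on this chain at C6, the methyl group at C8, and C5 and C9 carry hydrogens alone.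

The step drawn here, read from left to right, is a 1,5-electrocyclisation of a C-vinyl nitrile ylide.

What does that do to the drawing? Look at the two ends of the chain, C9 and C8. They are unbonded in the reactant and bonded in the product `CC(=O)N(C)[C:6]1=[CH:5][N:7]=[C:8](C)[CH2:9]1`. C8-C9 is the new bond, the one bond that forms in this step, and no bond breaks. What becomes of the rest of the chain? C6-C9 drops to a single bond. C5-C6 rises to a double bond. C8-N7 is a triple bond in the reactant and a double bond in the product. Now count the charges: the reactant has one plus and one minus as drawn, and the product has neither. The product holds a ring of five members: C5, C6, C9, C8 and N7. Walk round it and you can check each atom. C6 still bears the amide nitrogen, and its double bond now runs to C5. C5 still has its one hydrogen. C9 is a ring methylene between C6 and C8, with its two hydrogens. C8 still bears its methyl group, and its double bond runs to N7. The acetyl group and the methyl group on the amide nitrogen are drawn alike on both sides.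

A bond's progress is the share made of its change in Wiberg bond order from end to end of the path; the energies, electronic, in the gas phase, at B3LYP-D3(BJ)/def2-SVP, count from the minimum at the reactant end of the path. This step's barrier is 11.1 kcal/mol and its reaction energy -41.7 kcal/mol. The saddle point in numbers: C8-C9 2.47 Å (bond order 0.29). At the saddle point the forming bond has come 22% of its way; its class, 66 steps computed alike, has a median of 25%, with eight of ten from 24% to 25%: this step lies under the lower end of that span. Cut in two at their median reaction energy, -42.9 kcal/mol, these steps stand so: the more downhill half has its saddle points at a median of 24%, the other half at 25%: within a point of each other: in this class the two halves do not part; this step is of the less downhill half. Three classes computed alike, in the order of their median reaction energies, each with that median and with the median of how far the bonds have come at its saddle points: this step's own class, 66 steps: -42.9 kcal/mol, 25%; 53 steps of the kind a [2+2] cycloaddition of a ketene with an alkene to a cyclobutanone: -28.4 kcal/mol, 41%; 344 steps of the kind a [1,7]-sigmatropic hydrogen shift: -0.8 kcal/mol, 50%. In this step's class the bonds have come within one point of the class's median in eight of ten or more of the steps: so much to allow for on a next step of the class. On the same geometries the more reliable ωB97M-V/def2-TZVP gives this step a reaction energy of -49.3 kcal/mol. At ωB97M-V/def2-TZVP the median reaction energy for this step's class would be about -51 kcal/mol in place of -42.9 kcal/mol.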